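Two bonds to make, and I read them off the drawing: `c1(-c2ccc([N+]([O-])=O)cc2)cc2c(ncnc2Nc2cccc([C:8]#[CH:1])c2)s1.c1(F)ccc(cc1)C[N:9]=[N+:2]=[N-:4]>>c1cc(C[n:9]2[c:8](-c3cc(Nc4c5c(ncn4)sc(-c4ccc(cc4)[N+](=O)[O-])c5)ccc3)[cH:1][n:4][n:2]2)ccc1F`. In kind, the step is a cycloaddition of an azide to a terminal alkyne that gives the 1,5-triazole.

C1-N4 forms and C8-N9 forms. No bond breaks as drawn. Now I look at what sits on these atoms. C1 is the terminal alkyne carbon and carries a hydrogen. C8 is the inner alkyne carbon and bears a benzene ring. That ring has an amine nitrogen on it, and this nitrogen joins a fused ring system that carries a nitrophenyl group. On the other partner, N4 is the terminal azide nitrogen, with the formal minus charge. N2 is the central nitrogen, with the formal plus charge. N9 bears the methylene of the fluorobenzyl group, and the fluorine stands para to that methylene.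

The two alkyne carbons are unequal, and so are the two azide ends. The drawing pairs C1 with N4 and C8 with N9. In the product, C8 and N9 are ring neighbours, and each bears its substituent. The new ring in the product has five members.

What is open? How long are the two forming bonds at the transition state, and which is shorter? How much bond is left in C1-C8, N9-N2 and N2-N4 there? How high does the barrier lie? Where does the step finish? The energies and geometries rest on OrbMol v2 (a neural network potential). The potential approximates ωB97M-V/def2-TZVPD. Geometries and energies both include a correction from a small network trained on similar steps at the potential's target DFT level.

I take the transition state now, and here GFN2-xTB supplied charges and Wiberg bond orders. Of the two forming contacts, C1-N4 at the saddle point, 2.11 Å, is shorter than C8-N9, 2.16 Å. I set the product beside that picture, with C1-N4 measuring 1.36 Å at the path's product end and C8-N9 measuring 1.36 Å at the product end of the path. The two forming contacts carry a C1-N4 bond order of 0.30 in the transition structure and a C8-N9 bond order of 0.24.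

C1-C8 is drawn as a triple bond in the reactant. For this bond I find a C1-C8 bond order of 2.52 at the transition state. On the azide I find an N9-N2 bond order of 1.47 and an N2-N4 bond order of 2.08.

I turn to the energy. Here, the measure is gas-phase electronic energy, from the partners' complex. The step costs an activation barrier of 22.9 kcal/mol. Where does the step finish? The calculation puts the two sides at a -67.3 kcal/mol reaction energy from start to end of the path. The barrier starts from a single arrangement and conformer of the partners, and a lower one may exist.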